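I start with what is drawn. The diene `[CH2:2]=[CH:3][C:1](=[CH2:4])Cl` has four carbons in a row, and the chlorine sits on C1, an inner one. C2 and C4 are its two methylene ends. The partner `O=C/[CH:5]=[CH:7]/c1ccco1` has one alkene between C5 and C7. C5 carries the aldehyde group, C7 carries the furyl ring.

Now the bonds. C2-C5 forms and C4-C7 forms. C2-C3 drops to a single bond, C1-C4 drops to a single bond, and C5-C7 drops to a single bond. C3-C1 rises to a double bond. What I get is `O=C[C@@H]1CC=C(Cl)C[C@H]1c1ccco1`, a cyclohexene that keeps its chlorine on the new alkene.

How high should the climb be? The forecaster judged the chlorinated diene to be close to the parent diene in reactivity. It reasoned that the aldehyde makes the alkene a reasonable partner, but that the furyl group competes for conjugation. Without a catalyst it expected a middling barrier. For the reaction energy the forecaster reasoned that two pi bonds are traded for two sigma bonds, and that lost conjugation among aldehyde, alkene and furan would take some of that back.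

I need a convention before any energy: unless something else is named, an energy here is an electronic energy at ωB97M-V/def2-TZVP on geometries from B3LYP-D3(BJ)/def2-SVP in the gas phase, and a barrier is counted from the separated molecules. For this saddle point, a ring of six reacting atoms, endo and with the aldehyde carbonyl s-cis to the reacting double bond beside it, I find a barrier of 19.1 kcal/mol in electronic energy above the separated molecules at ωB97M-V/def2-TZVP//B3LYP-D3(BJ)/def2-SVP in the gas phase. The blind forecast of 17.0 kcal/mol for the barrier in electronic energy above the separated molecules at ωB97M-V/def2-TZVP//B3LYP-D3(BJ)/def2-SVP in the gas phase came out 2.1 kcal/mol too low. On the energy of the whole step, the blind forecast of -36.0 kcal/mol for the reaction energy in electronic energy between the separate, relaxed molecules of the two sides at ωB97M-V/def2-TZVP//B3LYP-D3(BJ)/def2-SVP in the gas phase came out 5.9 kcal/mol too high.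

From where do I count? I move the zero to the complex and the same saddle point has a barrier of 20.6 kcal/mol in electronic energy above the complex of the two partners at ωB97M-V/def2-TZVP//B3LYP-D3(BJ)/def2-SVP in the gas phase. At the geometry's own level, counted from the complex of the two partners the barrier in electronic energy at B3LYP-D3(BJ)/def2-SVP in the gas phase is 3.4 kcal/mol higher than counted from the separated molecules. Keep basis-set superposition in mind: with a double-zeta basis, partners that sit close use each other's basis functions, so the complex and the saddle point both come out a few kcal/mol too low relative to the separated molecules.

Next, other levels. I keep the structures fixed, and on the geometries optimised at B3LYP-D3(BJ)/def2-SVP, the saddle point's and those of the minima on both sides, the barrier in electronic energy above the separated molecules in the gas phase comes to 13.5 kcal/mol at B3LYP-D3(BJ)/def2-SVP, 16.6 kcal/mol at M06-2X/6-311+G(d,p), 14.9 kcal/mol at PBE0-D3(BJ)/def2-TZVP, 19.0 kcal/mol at ωB97X-D/6-311+G(d,p) and 19.1 kcal/mol at ωB97M-V/def2-TZVP.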